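What is the barrier of the step `CCC[C:8]1=[CH:5][CH:1]=[CH:9][C@:4]1(C)[CH:3]=O>>CCC[C@@:8]1([CH:3]=O)[CH:5]=[CH:1][CH:9]=[C:4]1C` at the level of its geometry, and how far does the number differ at the other levels?

C3-C8 has to form and C3-C4 has to break. In the reactant the aldehyde carbon C3 is bonded to C4, the ring carbon that also carries the methyl group; in the product it is bonded to C8, the ring carbon that carries the propyl chain. Both structures have a five-membered ring with two double bonds in it, and these change places. C8-C5 drops to a single bond and C1-C9 drops to a single bond, while C4-C9 rises to a double bond and C5-C1 rises to a double bond. The step drawn here, read from left to right, is a [1,5]-sigmatropic shift of an acyl group around a cyclopentadiene ring.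

The saddle point and the minima on both sides were optimised at B3LYP-D3(BJ)/def2-SVP, and each of the other levels is a single point on those geometries. Two questions are open. How high is the saddle point, and what does each level give for the step? The setting, unless another is named: electronic energy, B3LYP-D3(BJ)/def2-SVP, the gas phase, with a barrier measured from the reactant at its lowest located minimum. To reach the product, the reactant has to pass a barrier that comes to 13.1 kcal/mol in electronic energy above the reactant at its lowest located minimum at B3LYP-D3(BJ)/def2-SVP in the gas phase. The balance of the step is a -0.6 kcal/mol reaction energy in electronic energy between the reactant and the product, each at its lowest located minimum at B3LYP-D3(BJ)/def2-SVP in the gas phase.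

The first neighbour shares its basis set with the geometry's own level. Here the step has a barrier that comes to 13.1 kcal/mol in electronic energy above the reactant at its lowest located minimum at B3LYP/def2-SVP//B3LYP-D3(BJ)/def2-SVP in the gas phase. Its balance is a -0.4 kcal/mol reaction energy in electronic energy between the reactant and the product, each at its lowest located minimum at B3LYP/def2-SVP//B3LYP-D3(BJ)/def2-SVP in the gas phase. As for the shift, in electronic energy in the gas phase, the change from B3LYP-D3(BJ)/def2-SVP to B3LYP/def2-SVP//B3LYP-D3(BJ)/def2-SVP moves the barrier, counted from the reactant at its lowest located minimum, by 0.0 kcal/mol: the two values count as about the same.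

Then the basis set changes while the functional stays that of the geometry's own level. What does the second basis set give? The calculation arrives at a barrier that comes to 13.3 kcal/mol in electronic energy above the reactant at its lowest located minimum at B3LYP-D3(BJ)/def2-TZVP//B3LYP-D3(BJ)/def2-SVP in the gas phase. For the balance there is a -0.4 kcal/mol reaction energy in electronic energy between the reactant and the product, each at its lowest located minimum at B3LYP-D3(BJ)/def2-TZVP//B3LYP-D3(BJ)/def2-SVP in the gas phase. On this change, in electronic energy in the gas phase, the change from B3LYP-D3(BJ)/def2-SVP to B3LYP-D3(BJ)/def2-TZVP//B3LYP-D3(BJ)/def2-SVP moves the barrier, counted from the reactant at its lowest located minimum, by 0.2 kcal/mol: the two values count as about the same.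

Two levels remain, and each differs from the geometry's own in functional and in basis set. The first of them has a barrier that comes to 12.5 kcal/mol in electronic energy above the reactant at its lowest located minimum at M06-2X/6-31G(d)//B3LYP-D3(BJ)/def2-SVP in the gas phase. Its balance is a -0.4 kcal/mol reaction energy in electronic energy between the reactant and the product, each at its lowest located minimum at M06-2X/6-31G(d)//B3LYP-D3(BJ)/def2-SVP in the gas phase. For this pair of levels, in electronic energy in the gas phase, the change from B3LYP-D3(BJ)/def2-SVP to M06-2X/6-31G(d)//B3LYP-D3(BJ)/def2-SVP moves the barrier, counted from the reactant at its lowest located minimum, by 0.6 kcal/mol: the two values count as about the same.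

The last level has a barrier that comes to 10.5 kcal/mol in electronic energy above the reactant at its lowest located minimum at PBE0-D3(BJ)/def2-TZVP//B3LYP-D3(BJ)/def2-SVP in the gas phase. The balance there is a -0.6 kcal/mol reaction energy in electronic energy between the reactant and the product, each at its lowest located minimum at PBE0-D3(BJ)/def2-TZVP//B3LYP-D3(BJ)/def2-SVP in the gas phase. For this final pair, in electronic energy in the gas phase, the change from B3LYP-D3(BJ)/def2-SVP to PBE0-D3(BJ)/def2-TZVP//B3LYP-D3(BJ)/def2-SVP lowers the barrier, counted from the reactant at its lowest located minimum, by 2.6 kcal/mol.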